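Let us start with what is drawn. The first partner, `C[C:8]1([NH2:5])C[C:3]1=O`, is a three-membered ring of carbons. C3 is its carbonyl carbon, C8 bears a methyl group and the amino group with N5 and H5, and a methylene carbon closes the ring. The second partner, `N=[C:7]=[CH2:4]`, is a cumulated chain of three atoms, in which C7 sits in the middle between the methylene end C4 and an imine nitrogen. The product is the open chain `[H]/N=[C:7](\[C:3](=O)C/[C:8](C)=[N:5]/[H])[CH3:4]`.

Now the bookkeeping. C3-C7 forms and C4-H5 forms. C3-C8 breaks and N5-H5 breaks. C8-N5 rises to a double bond, and C4-C7 drops to a single bond. We go round from C3 to C7, C4, H5, N5, C8 and back to C3, so the reacting atoms close a ring of six atoms at the transition state.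

What would one say with nothing but these drawings? The forecaster reasoned that the lone pair on N5 would push toward C8 and help the ring bond to open. It thought that C7 would be a good place for C3 to attack, so that the carbon-carbon bond should be under way at the top. It expected the opening of the small ring to pay for much of the climb, and so it guessed a moderate barrier. It expected the heavy atoms to move ahead of the hydrogen, which should leave N5 iminium-like and H5 acidic. The forecaster concluded that N5-H5 would stretch before C4-H5 forms. It expected a large release of energy, but it argued that considerable carbon-carbon bonding would be needed at the top, so it guessed a central transition state. The hydrogen transfer should then finish in a second phase, so that the path would show two stages over one saddle point.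

Now we walk the path. Two conventions before any number: what follows is electronic energy at B3LYP-D3(BJ)/def2-SVP in the gas phase wherever nothing else is named, with each barrier counted from the complex of the two partners, and bond orders are Wiberg bond orders in the IAO basis and charges are IAO charges.

We begin at the reactant end and look at where H5 stands between N5 and C4, and at the ring bond: at 1% of the stretch of the path in which the bonds change the electronic energy at B3LYP-D3(BJ)/def2-SVP in the gas phase is 24.9 kcal/mol above the complex of the two partners, with C4-H5 at 1.84 Å (bond order 0.08), C3-C7 at 2.59 Å (0.02), N5-H5 at 1.02 Å (0.83), C3-C8 at 1.57 Å (0.89).

Where is the top? The transition state lies at 24% of the stretch of the path in which the bonds change. The climb comes out as a 52.7 kcal/mol barrier in electronic energy above the complex of the two partners at B3LYP-D3(BJ)/def2-SVP in the gas phase. Beside it we write a 60.7 kcal/mol barrier in electronic energy above the complex of the two partners at ωB97M-V/def2-TZVP//B3LYP-D3(BJ)/def2-SVP in the gas phase. On the height, the blind forecast of 22.0 kcal/mol for the barrier in electronic energy above the complex of the two partners at B3LYP-D3(BJ)/def2-SVP in the gas phase lies 30.7 kcal/mol under the calculated value. The blind forecast that the transition state would be central holds: judged by how far the bond changes have come, the transition state is central.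

Next we go beyond the saddle point and look at the same four bonds again, with an eye on the gap between the two carbons C3 and C7: at 51% of the stretch of the path in which the bonds change the electronic energy at B3LYP-D3(BJ)/def2-SVP in the gas phase is 31.6 kcal/mol above the complex of the two partners, with C4-H5 at 1.10 Å (bond order 0.88), C3-C7 at 2.25 Å (0.49), N5-H5 at 1.83 Å (0.06), C3-C8 at 1.91 Å (0.23).

Which bond moves when? For the hydrogen and the new carbon-carbon bond, along the path C4-H5 changes before C3-C7. The same question can be put for the bond that H5 leaves: along the path N5-H5 changes before C3-C7. So the forecast that the heavy atoms would move ahead of the hydrogen does not hold. Turning to the two bonds of H5 itself: the blind forecast that N5-H5 would change before C4-H5 along the path stays open: the calculation does not settle it. As for the shape of the whole path, the forecast that the path would run in two stages does not hold: along the path the bonds change in one stage.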